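I have this step, `C1CC12[CH:9]=[CH:7][CH:6]=[CH:4]2.CCOC(=O)[C:1]#[CH:5]>>CCOC(=O)[C:1]1=[CH:5][C@@H:9]2C3(CC3)[C@H:4]1[CH:6]=[CH:7]2`: how high is its barrier, and how much does that number depend on the level of theory?

Let us start with the bonds. Two bonds have to form, C9-C5 and C4-C1. No pair of bonded atoms comes apart, but the bonds between them change: C9-C7 and C6-C4 drop to single bonds, C7-C6 rises to a double bond, and C5-C1 drops to a double bond.

Now look at where those atoms sit. C9 and C4 are the two ring carbons bonded to the spiro carbon, which is shared by the five-membered ring and the three-membered ring of `[CH:7]1=[CH:9]C2([CH:4]=[CH:6]1)CC2`. In `[CH:5]#[C:1]C(=O)OCC`, C1 carries the ester group and C5 carries a hydrogen. In `CCOC(=O)[C:1]1=[CH:5][C@H:9]2[CH:7]=[CH:6][C@@H:4]1C21CC1`, the carbons C1, C5, C9, C7, C6 and C4 make a six-membered ring, the spiro carbon bridges C9 and C4, and the three-membered ring stays as drawn.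

As drawn, from left to right, this step is a Diels-Alder reaction with an alkyne as the dienophile. Turning an acyl group about its bond to the alkyne carbon can give more than one saddle point, and only one of them is given here, so its barrier is not shown to be the lowest; in a check of twelve reactions of ester and ketone alkynes (b3lyp-d3bj with def2-svp, three starts each, one group turned) two or three were found, the next about as high as the lowest on ten.

The saddle point, where the reacting atoms form a ring of six atoms, was optimised at B3LYP-D3(BJ)/def2-SVP, together with the minima on both sides. Every other level is a single point on those geometries.

What, then, is open? How high does the saddle point lie above the separated molecules, what do the other levels give for it, and what energy separates the two sides?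

Energies are given in electronic energy at B3LYP-D3(BJ)/def2-SVP in the gas phase and a barrier is counted from the separated molecules, unless something else is named. For the optimised structures, the calculation starts from a barrier of 11.0 kcal/mol in electronic energy above the separated molecules at B3LYP-D3(BJ)/def2-SVP in the gas phase. With the basis set changed, the next single point brings a barrier of 14.8 kcal/mol in electronic energy above the separated molecules at B3LYP-D3(BJ)/def2-TZVP//B3LYP-D3(BJ)/def2-SVP in the gas phase. A change of functional on the original basis set brings a barrier of 15.3 kcal/mol in electronic energy above the separated molecules at ωB97X-D/def2-SVP//B3LYP-D3(BJ)/def2-SVP in the gas phase. The single point that differs in both functional and basis set brings a barrier of 15.0 kcal/mol in electronic energy above the separated molecules at M06-2X/6-31G(d)//B3LYP-D3(BJ)/def2-SVP in the gas phase.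

Now the two ends of the path. Taking the levels in the same sequence, the step starts from a reaction energy that comes to -38.7 kcal/mol in electronic energy between the separate, relaxed molecules of the two sides at B3LYP-D3(BJ)/def2-SVP in the gas phase. The change of basis set brings a reaction energy that comes to -30.8 kcal/mol in electronic energy between the separate, relaxed molecules of the two sides at B3LYP-D3(BJ)/def2-TZVP//B3LYP-D3(BJ)/def2-SVP in the gas phase. The change of functional brings a reaction energy that comes to -44.8 kcal/mol in electronic energy between the separate, relaxed molecules of the two sides at ωB97X-D/def2-SVP//B3LYP-D3(BJ)/def2-SVP in the gas phase. The change of both brings a reaction energy that comes to -40.4 kcal/mol in electronic energy between the separate, relaxed molecules of the two sides at M06-2X/6-31G(d)//B3LYP-D3(BJ)/def2-SVP in the gas phase.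

Back to your question: how far does each barrier lie from that of the optimised level? For the change of basis set, with B3LYP-D3(BJ)/def2-SVP as the reference, B3LYP-D3(BJ)/def2-TZVP//B3LYP-D3(BJ)/def2-SVP gives a barrier, counted from the separated molecules, that is 3.8 kcal/mol higher, in electronic energy in the gas phase. For the change of functional, with B3LYP-D3(BJ)/def2-SVP as the reference, ωB97X-D/def2-SVP//B3LYP-D3(BJ)/def2-SVP gives a barrier, counted from the separated molecules, that is 4.3 kcal/mol higher, in electronic energy in the gas phase. For the change of both, with B3LYP-D3(BJ)/def2-SVP as the reference, M06-2X/6-31G(d)//B3LYP-D3(BJ)/def2-SVP gives a barrier, counted from the separated molecules, that is 4.0 kcal/mol higher, in electronic energy in the gas phase.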